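At the reactant end of the path every bond stands as drawn in `CS[C:8](=[S:4])[O:9][C@@H:5](C)[CH2:3]Cc1cccnc1`. Read it as you would any substrate, from left to right. A methylthio group is bonded to C8, and C8 also carries S4 through a double bond and O9 through a single bond. O9 leads on to C5, a carbon with one methyl group and one hydrogen, and C5 is joined to C3. C3 carries H3, a second hydrogen and a methylene group that ties it to the pyridine ring.

The step as drawn is `CS[C:8](=[S:4])[O:9][C@@H:5](C)[CH2:3]Cc1cccnc1>>CS[C:8]([SH:4])=[O:9].C/[CH:5]=[CH:3]\Cc1cccnc1`. The step drawn here, read from left to right, is a Chugaev elimination.

Put the two sides next to each other and the changes can be read off. H3 leaves C3 and ends up on S4, so H3-C3 breaks and H3-S4 forms. C5-O9 breaks too, so the molecule splits in two, giving `CS[C:8](=[O:9])[SH:4]` and `C/[CH:5]=[CH:3]\Cc1cccnc1`. C3-C5 rises to a double bond, O9-C8 rises to a double bond, and C8-S4 drops to a single bond. At the transition state the reacting atoms H3, S4, C8, O9, C5 and C3 form a ring of six atoms. Three bonds are the ones to watch on the way over: H3-S4, H3-C3 and C5-O9.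

For the numbers below, unless the sentence names something else, read every energy as electronic energy at B3LYP-D3(BJ)/def2-SVP in the gas phase and every barrier as measured from the minimum at the reactant end of the path. Also, by bond order is meant the Wiberg bond order in the IAO basis, by charge the IAO charge.

Look now at H3 and at O9. Once 3% of the stretch of the path in which the bonds change lies behind, the electronic energy at B3LYP-D3(BJ)/def2-SVP in the gas phase has come to 18.0 kcal/mol above the minimum at the reactant end of the path; H3-S4 measures 2.23 Å (bond order 0.05), H3-C3 measures 1.10 Å (0.89), C5-O9 measures 1.56 Å (0.81).

Where on the way does the transition state lie? The transition state comes at 65% of the stretch of the path in which the bonds change. How high does the pass stand? The calculation gives a barrier that comes to 38.2 kcal/mol in electronic energy above the minimum at the reactant end of the path at B3LYP-D3(BJ)/def2-SVP in the gas phase. Beside it comes a barrier that comes to 45.1 kcal/mol in electronic energy above the minimum at the reactant end of the path at ωB97M-V/def2-TZVP//B3LYP-D3(BJ)/def2-SVP in the gas phase. How far have the three bonds moved at that point? At the transition state the three forming and breaking bonds stand, on average, at 51% of their change in bond order; under 40% counts as early and over 60% as late, so it is central; the per cent of the stretch measures something else, the place on the way.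

Do the bonds change together or one after the other? Along the path C5-O9 changes before H3-C3, and along the path H3-S4 lags behind C5-O9. And the two bonds at H3? Along the path H3-C3 and H3-S4 change together. Along the path the bonds change in one stage. Where along the way does each bond pass the midpoint of its change? C5-O9 is half changed at 46% of the stretch of the path in which the bonds change; H3-C3 is half changed at 69% of that stretch; H3-S4 is half changed at 70% of that stretch.

Look once more at H3 and at O9. Once 98% of the stretch of the path in which the bonds change lies behind, the electronic energy at B3LYP-D3(BJ)/def2-SVP in the gas phase has come to 25.1 kcal/mol above the minimum at the reactant end of the path; H3-S4 measures 1.36 Å (bond order 0.88), H3-C3 measures 1.93 Å (0.06), C5-O9 measures 2.41 Å (0.04).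

The path goes on beyond the point at 98% of that stretch: the energy there is still 13.7 kcal/mol above the minimum at the product end of the path. The step comes out with an 11.4 kcal/mol reaction energy in electronic energy between the minima at the two ends of the path at B3LYP-D3(BJ)/def2-SVP in the gas phase.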